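Exam question: follow the reaction `Clc1ccccc1[N:2]=[N+:3]=[N-:5].C/[CH:9]=[CH:6]\[N+](=O)[O-]>>C[C@@H:9]1[N:5]=[N:3][N:2](c2ccccc2Cl)[C@@H:6]1[N+](=O)[O-]` from the reactant end of its path to the product end, and state where the transition state lies and how the new bonds change relative to each other.

Two bonds have to be made: N2-C6 and N5-C9. No bond is drawn as breaking, but N2-N3 drops to a single bond and C6-C9 drops to a single bond. In the azide `Clc1ccccc1[N:2]=[N+:3]=[N-:5]`, N2 carries the chlorinated benzene ring, N3 is the middle nitrogen with the formal positive charge, and N5 is the terminal nitrogen with the formal negative charge. In the alkene `C/[CH:9]=[CH:6]\[N+](=O)[O-]`, C6 carries the nitro group and C9 carries the methyl group. In the product `C[C@@H:9]1[N:5]=[N:3][N:2](c2ccccc2Cl)[C@@H:6]1[N+](=O)[O-]`, N2 is bonded to N3 and C6, N5 is bonded to N3 and C9, and C6 is bonded to C9. The five atoms N2, N3, N5, C9 and C6 make one ring, and its double bond stands between N3 and N5. N2 keeps the chlorinated benzene ring, and C6 and C9 keep their nitro and methyl groups.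

The step drawn here, read from left to right, is a 1,3-dipolar cycloaddition of an azide to an alkene.

Energies are given in electronic energy at B3LYP-D3(BJ)/def2-SVP in the gas phase and a barrier is counted from the complex of the two partners, unless something else is named. By bond order is meant the Wiberg bond order in the IAO basis.

The atoms to look at are N2 and C6 in one new bond and N5 and C9 in the other: 26% of the way along the stretch of the path in which the bonds change, the electronic energy at B3LYP-D3(BJ)/def2-SVP in the gas phase lies 16.7 kcal/mol above the complex of the two partners; N2-C6 measures 2.32 Å (bond order 0.15), N5-C9 measures 2.19 Å (0.23).

Where does the transition state lie? The transition state comes at 44% of the stretch of the path in which the bonds change. How high is the barrier? The calculation gives a 19.9 kcal/mol barrier above the complex of the two partners, in electronic energy at B3LYP-D3(BJ)/def2-SVP in the gas phase. Beside it stands a 22.7 kcal/mol barrier above the complex of the two partners, in electronic energy at ωB97M-V/def2-TZVP//B3LYP-D3(BJ)/def2-SVP in the gas phase. Is the transition state early or late, judged by the two forming bonds? Early or late is judged here by the bond orders: on average the two forming bonds have come 39% of their way at the transition state (early under 40%, late over 60%), which makes it early; the place on the way, in per cent of the stretch, is a second measure.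

Along the path the bonds change in one stage. Do N2-C6 and N5-C9 change together or one after the other? Along the path N2-C6 lags behind N5-C9. At which place on the path does each new bond pass the middle of its change? N5-C9 reaches half of its change at 46% of the stretch of the path in which the bonds change, and N2-C6 reaches half of its change at 61% of that stretch.

Look at N2-C6 and N5-C9 again at the next point: 51% of the way along the stretch of the path in which the bonds change, the electronic energy at B3LYP-D3(BJ)/def2-SVP in the gas phase lies 19.4 kcal/mol above the complex of the two partners; N2-C6 measures 2.09 Å (bond order 0.39), N5-C9 measures 1.88 Å (0.56).

The path goes on beyond the point at 51% of that stretch: the energy there is still 36.5 kcal/mol above the minimum at the product end of the path. The step has a -17.1 kcal/mol reaction energy between the minima at the two ends of the path, in electronic energy at B3LYP-D3(BJ)/def2-SVP in the gas phase. This step's reaction energy is better taken from ωB97M-V/def2-TZVP, which on the same geometries gives -25.9 kcal/mol.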